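The bonds to make and break, read off `[CH:6]#[N+:2][S-:3].C/[CH:4]=[N:8]/c1ccccc1>>C[C@@H:4]1[CH:6]=[N:2][S:3][N:8]1c1ccccc1`: C6-C4 and S3-N8 form, and no bond is drawn as breaking. Drawn multiple bonds change as well. C4-N8 drops to a single bond. C6-N2 is drawn triple on the left side and double on the right.

The left partner `[CH:6]#[N+:2][S-:3]` is a chain of three atoms, C6, N2 and S3, with the positive formal charge on N2 and the negative one on S3; C6 carries one hydrogen. The right partner `C/[CH:4]=[N:8]/c1ccccc1` has C4 doubly bonded to N8; C4 carries a methyl group and one hydrogen, and N8 carries a phenyl group. The drawn product `C[C@@H:4]1[CH:6]=[N:2][S:3][N:8]1c1ccccc1` has a five-membered ring. Walking round it from C4, the atoms are C6, N2, S3, N8 and back to C4, with the formal charges gone. The methyl group stays on C4 and the phenyl group stays on N8. The carbon end of the left partner goes to the imine carbon, and the sulfur end goes to the imine nitrogen.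

As drawn, from left to right, this step is a 1,3-dipolar cycloaddition of a nitrile sulfide to an imine. This way round is computed here as a rival to the other one; whether partners of these two kinds take it in an experiment is not said here.

The two new bonds to track from here on, by label: C6-C4 and S3-N8. Conventions for these notes: the level is B3LYP-D3(BJ)/def2-SVP in the gas phase and the energies are given in electronic energy, unless something else is named; a barrier is counted from the complex of the two partners. Also, by bond order is meant the Wiberg bond order in the IAO basis.

Look at C6-C4 and S3-N8: 25% into the stretch of the path in which the bonds change, the electronic energy at B3LYP-D3(BJ)/def2-SVP in the gas phase stands at 18.4 kcal/mol above the complex of the two partners; C6-C4 is 2.15 Å long (bond order 0.29), S3-N8 is 2.78 Å long (0.17). Where does the transition state lie? The transition state comes at 30% of the stretch of the path in which the bonds change. And how high does the energy stand there? The calculation gives a barrier of 18.9 kcal/mol in electronic energy above the complex of the two partners at B3LYP-D3(BJ)/def2-SVP in the gas phase. Beside it goes a barrier of 25.1 kcal/mol in electronic energy above the complex of the two partners at ωB97M-V/def2-TZVP//B3LYP-D3(BJ)/def2-SVP in the gas phase.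

Which of C6-C4 and S3-N8 has come further at that saddle point? At the transition state, C6-C4 is further along than S3-N8. How far have the bond changes come at the transition state? Judged by how far the bond changes have come at the transition state, 32% on average (under 40% early, over 60% late), the transition state is early; the per cent of the stretch says where it lies on the way, which is another measure. Do the two new bonds change together or one after the other? Along the path C6-C4 changes before S3-N8. In numbers, C6-C4 is half changed at 34% of the stretch of the path in which the bonds change, and S3-N8 is half changed at 53% of that stretch. The path runs in one stage.

Then back to C6-C4 and S3-N8: 99% into the stretch of the path in which the bonds change, the electronic energy at B3LYP-D3(BJ)/def2-SVP in the gas phase stands at 11.9 kcal/mol below the complex of the two partners; C6-C4 is 1.53 Å long (bond order 0.97), S3-N8 is 1.97 Å long (0.82). The point at 99% of that stretch is not the path's end: its energy stands 5.8 kcal/mol above the minimum at the product end of the path. The step comes out with a -17.7 kcal/mol reaction energy in electronic energy between the minima at the two ends of the path at B3LYP-D3(BJ)/def2-SVP in the gas phase. B3LYP-D3(BJ)/def2-SVP puts this step's reaction energy too high: on the same geometries ωB97M-V/def2-TZVP gives -26.8 kcal/mol.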